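The reaction as drawn, `COC(=O)[C:7]1=[CH:3]C[CH:4]=[CH:6]1.FC[CH:5]=[O:9]>>COC(=O)[C:7]1=[CH:6][C@H:4]2C[C@@H:3]1[O:9][C@@H:5]2CF`, puts an ester group on C7, which is bonded to the reacting carbon C3 in a ring of five atoms, and a fluoromethyl group on the aldehyde carbon C5. C3 and C4 are joined through the methylene carbon of that ring. As drawn, from left to right, this step is a hetero-Diels-Alder reaction of a diene with a heterodienophile. The two new bonds are C4-C5 and C3-O9. C5-O9, C7-C3 and C4-C6 each drop to a single bond, and C6-C7 rises to a double bond. At the exo transition state the reacting atoms form a ring of six atoms.

The forecaster reasoned that a carbonyl group would be a poorer partner than an alkene, on the mistaken premise that its polarized pi bond would overlap more weakly at each end; polarization in fact makes the empty pi orbital smaller at oxygen but larger at carbon. It reasoned that the fluoromethyl group should help by lowering the empty orbital of the carbonyl group, and that the ester group should hurt a little by reducing the donor character of the ring. The forecaster judged that the ring would pay little conformational cost. The forecaster expected the trade of two pi bonds for two sigma bonds to release energy, but expected a smaller gain than for an all-carbon adduct, given the strong carbonyl pi bond and the new bridged ring. It also reasoned that conjugation of the ester group with the remaining double bond would preserve part of the stabilization of the reactant.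

Throughout what comes next, the level is ωB97M-V/def2-TZVP//B3LYP-D3(BJ)/def2-SVP in the gas phase, the energies are given in electronic energy and a barrier is counted from the separated molecules, unless something else is named. The calculation places the saddle point at a barrier of 17.7 kcal/mol at ωB97M-V/def2-TZVP//B3LYP-D3(BJ)/def2-SVP in the gas phase, in electronic energy, above the separated molecules. On the height, the blind forecast of 23.0 kcal/mol for the barrier in electronic energy above the separated molecules at ωB97M-V/def2-TZVP//B3LYP-D3(BJ)/def2-SVP in the gas phase lies 5.3 kcal/mol over the calculated value. One saddle point carries several correct numbers: level after level on the same structures (the saddle point and the minima on both sides, from B3LYP-D3(BJ)/def2-SVP), the barrier in electronic energy above the separated molecules in the gas phase reads 13.7 kcal/mol at B3LYP-D3(BJ)/def2-SVP, 17.9 kcal/mol at B3LYP-D3(BJ)/def2-TZVP, 14.0 kcal/mol at PBE0-D3(BJ)/def2-TZVP and 17.7 kcal/mol at ωB97M-V/def2-TZVP. Going from B3LYP-D3(BJ)/def2-SVP to B3LYP-D3(BJ)/def2-TZVP//B3LYP-D3(BJ)/def2-SVP, in electronic energy in the gas phase, raises the barrier, counted from the separated molecules, by 4.2 kcal/mol. On the same structures, going from B3LYP-D3(BJ)/def2-SVP to PBE0-D3(BJ)/def2-TZVP//B3LYP-D3(BJ)/def2-SVP, in electronic energy in the gas phase, moves the barrier, counted from the separated molecules, by 0.3 kcal/mol: the two values count as about the same.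

The step leads to `COC(=O)C1=C[C@H]2C[C@@H]1O[C@@H]2CF`. Its balance is a -14.5 kcal/mol reaction energy at ωB97M-V/def2-TZVP//B3LYP-D3(BJ)/def2-SVP in the gas phase, in electronic energy, between the separate, relaxed molecules of the two sides. The blind forecast of -12.0 kcal/mol for the reaction energy in electronic energy between the separate, relaxed molecules of the two sides at ωB97M-V/def2-TZVP//B3LYP-D3(BJ)/def2-SVP in the gas phase lies 2.5 kcal/mol over the calculated value. The path itself carries a -9.9 kcal/mol reaction energy at ωB97M-V/def2-TZVP//B3LYP-D3(BJ)/def2-SVP in the gas phase, in electronic energy, between the minima at the two ends of the path. The same two minima also carry a -6.1 kcal/mol reaction energy at B3LYP-D3(BJ)/def2-SVP in the gas phase, in electronic energy, between the minima at the two ends of the path.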